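A: Take the drawn structures first: `c1occc1[C@H]([OH:7])Cc1cc(c(c(c1)OC)OC)OC.CN(C)c1cc[n+:3](cc1)[C:8](=O)C.C(C(=O)[O-:9])(C)C>>c1c(cc(OC)c(OC)c1OC)C[C@@H]([O:7][C:8](=O)C)c1cocc1.C(C)(C([OH:9])=O)C.c1cc(cc[n:3]1)N(C)C`.

B: What sits around the reacting atoms?

A: In the substrate, O7 carries H7 and is bonded to a carbon that also bears a furan ring and a methylene group. That methylene group links to a benzene ring with three methoxy groups. In the acetyl dimethylaminopyridinium, the acetyl carbon C8 is bonded to the ring nitrogen N3, which bears the positive charge, and the dimethylamino group stands across the ring from N3. The isobutyrate bears its negative charge on O9.

B: Which bonds change?

A: O7-C8 forms and H7-O9 forms, while C8-N3 breaks and O7-H7 breaks. The change drawn is an acyl transfer from an acyl pyridinium ion to an alcohol, with a carboxylate taking the proton.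

B: What could someone reason from this alone?

A: The forecaster was given the drawings, the changing bonds, the method and the questions, and no number. The forecaster pictured a tight ion pair as the reactant. The forecaster reasoned that Coulomb attraction would stabilize that pair strongly in the gas phase. It expected the charges to separate little at the saddle point. The forecaster judged the acyl pyridinium very electrophilic and the pyridine a good leaving group. The forecaster concluded that the cost would lie mainly in losing the ion-pair organization and bending the carbonyl toward a tetrahedral geometry.

B: And the proton?

A: The forecaster reasoned that attack by the neutral alcohol would build up positive charge on O7. It expected the proton to be largely handed over once the new carbon-oxygen bond was substantially formed. The forecaster judged the carboxylate a strong base in the gas phase. It expected H7 to lie closer to O9 than to O7.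

B: Now the calculation. What stands behind its numbers?

A: Behind both geometries and energies stands a neural network potential named OrbMol v2. The potential was trained to match ωB97M-V/def2-TZVPD. A small network taught on like steps at the potential's target DFT level adjusted the electronic energies and left the geometries unchanged. Barriers are counted from the minimum on the reactant side, as gas-phase electronic energy; at the start of the path the molecules lie together as one complex.

B: How high is the barrier?

A: The climb comes out as a 15.9 kcal/mol barrier. The blind forecast of 12.0 kcal/mol for the barrier lies 3.9 kcal/mol under the calculated value. The start is one located arrangement of the partners, in one conformer, which need not be the lowest.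

B: And the step as a whole?

A: It comes with a -13.1 kcal/mol reaction energy from one end of the path to the other, where the products remain together as one complex.

B: What do the carbon contacts look like?

A: GFN2-xTB supplied the Wiberg bond orders. The transition state shows an O7-C8 separation of 1.80 Å at the saddle and O7-C8 with a bond order of 0.48. The products hold an O7-C8 distance of 1.36 Å at the product end. On the pyridine side, the reactant has a C8-N3 length of 1.46 Å at the start of the path. The saddle point has a C8-N3 length of 1.56 Å in the transition structure and C8-N3 with a bond order of 0.77.

B: Where is H7 at the saddle?

A: Begin with the products, which hold an H7-O9 distance of 1.03 Å at the end of the path. The transition state has H7-O9 with a bond order of 0.65 at the saddle and an H7-O9 distance of 1.06 Å at the saddle. The forecast of 1.10 Å for H7-O9 is 0.04 Å longer than the calculated value.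

B: And on the O7 side?

A: The reactant has O7-H7 measuring 1.00 Å at the path's reactant end. The transition state shows O7-H7 with a bond order of 0.19 at the saddle point and an O7-H7 distance of 1.45 Å in the transition structure. The forecast of 1.38 Å for O7-H7 is 0.07 Å shorter than the calculated value. Zero-point energy is left out of the electronic energies, while a hydrogen moves in this step. Not drawn is a hydrogen bond at the end, from the former H7 to N3. At the end of this path the pyridine has left the carbon; a shallow tetrahedral adduct on the way is not ruled out at the reference level.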